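As drawn, `CO[C@@H:9]([O:5][CH:8]=[CH2:3])[CH:2]=[CH2:6]` carries three groups on C9: a methoxy group, the vinyloxy group attached through O5, and the vinyl group that starts at C2. The six atoms C3, C8, O5, C9, C2 and C6 can close a ring. In the step, C3-C6 forms and O5-C9 breaks. C8-O5 rises to a double bond and C9-C2 rises to a double bond. C3-C8 drops to a single bond and C2-C6 drops to a single bond. The outcome is `CO/[CH:9]=[CH:2]\[CH2:6][CH2:3][CH:8]=[O:5]`, an aldehyde that also holds an enol ether. The transition state treated is the boat.

The forecaster reasoned that the breaking bond would leave partial positive charge on C9, and that the lone pairs of the methoxy oxygen would stabilise it. It expected this to bring the barrier of a chair path below that of the unsubstituted parent. The boat should then cost an extra amount through eclipsing across the ring. For the reaction energy, the forecaster argued that trading a carbon-carbon double bond for a carbonyl group would release energy, but that the loss of the acetal's stabilisation and the cis enol ether would take part of it back.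

A convention is needed at this point: what follows is electronic energy at ωB97M-V/def2-TZVP on geometries from B3LYP-D3(BJ)/def2-SVP in the gas phase wherever nothing else is named, with each barrier counted from the reactant at its lowest located minimum. At this level the saddle point stands at a barrier of 32.9 kcal/mol. On the barrier, the forecast of 29.0 kcal/mol for the barrier came out 3.9 kcal/mol too low. The two sides are separated by a reaction energy of -14.8 kcal/mol between the separate, relaxed molecules of the two sides at ωB97M-V/def2-TZVP. On that quantity, the forecast of -12.0 kcal/mol for the reaction energy came out 2.8 kcal/mol too high.

Zero-point energy is the vibrational energy that a molecule keeps even at absolute zero. At this level, going from electronic energy to electronic energy with zero-point energy lowers the barrier by 1.3 kcal/mol. Enthalpy adds the thermal energy of translation, rotation and vibration. The calculation finds that going from electronic energy to enthalpy lowers the barrier by 1.6 kcal/mol. Free energy further includes the entropy term, here with every vibration taken as harmonic. The result is a barrier of 32.4 kcal/mol in free energy (harmonic, 1 atm) above the reactant at its lowest located minimum at ωB97M-V/def2-TZVP//B3LYP-D3(BJ)/def2-SVP in the gas phase. In the treatment of low modes after Grimme, the entropy of each vibration is a blend of a harmonic oscillator's and a free rotor's, with the rotor weighing in as the vibration gets softer. This level then gives a barrier of 32.1 kcal/mol in free energy (low modes after Grimme, 1 atm) above the reactant at its lowest located minimum at ωB97M-V/def2-TZVP//B3LYP-D3(BJ)/def2-SVP in the gas phase. The standard state fixes the concentration to which the free energy refers. With harmonic entropies the calculation gives a barrier of 32.4 kcal/mol in free energy (harmonic, 1 M) above the reactant at its lowest located minimum at ωB97M-V/def2-TZVP//B3LYP-D3(BJ)/def2-SVP in the gas phase.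

The second choice is the starting point. Counted along the path, the calculation gives a barrier of 31.9 kcal/mol in electronic energy above the minimum at the reactant end of the path at ωB97M-V/def2-TZVP//B3LYP-D3(BJ)/def2-SVP in the gas phase.

The third choice is the level of theory: on this one geometry the barrier in electronic energy above the reactant at its lowest located minimum comes to 25.9 kcal/mol at B3LYP-D3(BJ)/def2-SVP, 24.2 kcal/mol at B3LYP-D3(BJ)/def2-TZVP, 34.5 kcal/mol at M06-2X/def2-TZVP, 27.9 kcal/mol at PBE0-D3(BJ)/def2-TZVP and 32.9 kcal/mol at ωB97M-V/def2-TZVP. The medium comes last: going from the gas phase to a conductor-like polarizable continuum model of toluene at B3LYP-D3(BJ)/def2-SVP moves the barrier by 1.0 kcal/mol, which counts as about the same, and going from the gas phase to a conductor-like polarizable continuum model of acetonitrile at B3LYP-D3(BJ)/def2-SVP lowers the barrier by 1.8 kcal/mol.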